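What could the forecaster see? It had the drawn structures, the list of bonds that change, the level and the medium. What stayed hidden? Every number of the calculation. I start where it started, with the drawing: `C[C:7](NN[C:3](=O)[CH3:9])=[O:1]>>C[C:7]1([CH3:9])NN[C:3](=O)[O:1]1`.

I read the left side. It is an open chain. C7 carries a methyl group and O1 as its carbonyl oxygen. C3 carries the methyl carbon C9 and a second carbonyl oxygen. Two nitrogens, each with one hydrogen, link C7 to C3. Now the right side, `C[C:7]1([CH3:9])NN[C:3](=O)[O:1]1`. C7 carries two methyl groups and is joined to O1 by a single bond. O1 is bonded to C3. The ring holds five atoms: C7, two nitrogens, C3 and O1. C3 keeps its other carbonyl oxygen.

I commit to the bookkeeping. C9-C7 forms. C3-O1 forms. C9-C3 breaks. C7-O1 drops to a single bond. C9 changes partner, from C3 to C7. These four bonds link C9, C7, O1 and C3, and the transition state has these reacting atoms in a ring of four atoms.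

Now to what the forecaster expected. The forecaster reasoned that a methyl group would be a poor migrating group. It reasoned that the methyl would have no lone pair or pi system to support a bridged arrangement. The forecaster expected C9 to sit roughly midway between C3 and C7 on long, weak partial bonds. It argued that the carbonyl pi bond at C7 would have to be sacrificed so that O1 could act as a nucleophile. The forecaster judged all this a severe demand on the atoms. It expected a barrier above that of ordinary rearrangements. The forecaster reasoned that C3-O1 should be more advanced than C9-C7 because the oxygen lone pair would be the driving nucleophile. It expected bond breaking and bond forming to be about equally advanced. It concluded that neither reactant nor product geometry should dominate, so the transition state should lie centrally along the path.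

Now I go to the calculation. How high is the climb? I fix the convention: barriers are counted from the minimum at the reactant end of the path; unless something else is named they are given in electronic energy, in the gas phase, at ωB97M-V/def2-TZVP//B3LYP-D3(BJ)/def2-SVP. I compare three methods on the same structures. Keeping the structures of the saddle point and of the minima on both sides as B3LYP-D3(BJ)/def2-SVP gave them, the barrier in electronic energy above the minimum at the reactant end of the path in the gas phase is 93.0 kcal/mol at B3LYP-D3(BJ)/def2-SVP, 91.7 kcal/mol at M06-2X/def2-TZVP and 90.1 kcal/mol at ωB97M-V/def2-TZVP. The blind forecast of 70.0 kcal/mol for the barrier in electronic energy above the minimum at the reactant end of the path at ωB97M-V/def2-TZVP//B3LYP-D3(BJ)/def2-SVP in the gas phase was 20.1 kcal/mol too low.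

How do the two ends of the path compare? The calculation has a reaction energy in electronic energy between the minima at the two ends of the path at ωB97M-V/def2-TZVP//B3LYP-D3(BJ)/def2-SVP in the gas phase that comes to 2.3 kcal/mol.

Next I look at the geometry, one bond at a time. For the new carbon-carbon bond, the computed path carries a C9-C7 distance of 1.52 Å at the product end of the path and a C9-C7 distance of 2.24 Å at the transition state. The forecast of 2.15 Å for C9-C7 was 0.09 Å too short, which counts as a hit.

The new carbon-oxygen bond comes with a C3-O1 distance of 1.36 Å at the product end of the path and a C3-O1 distance of 1.55 Å at the transition state. The forecast of 1.95 Å for C3-O1 was 0.40 Å too long.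

The breaking bond has a C9-C3 distance of 1.51 Å at the reactant end of the path and a C9-C3 distance of 2.10 Å at the transition state.

Distances are one measure. I want electrons too. I set the terms: bond orders are Wiberg bond orders in the IAO basis and charges are IAO charges, at B3LYP-D3(BJ)/def2-SVP. The moving carbon carries a charge of -0.44 e on C9 at the reactant end of the path and a charge of -0.59 e on C9 at the transition state. Its old partner has a charge of 0.45 e on C3 at the reactant end of the path and a charge of 0.53 e on C3 at the transition state.

How far has each bond come? The optimised structure has a bond order of 0.31 for C9-C7, a bond order of 0.66 for C3-O1 and a bond order of 0.38 for C9-C3. The old carbonyl bond stands at a bond order of 1.14 for C7-O1.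

I turn those orders into progress. Taking the new carbon-carbon bond, C9-C7 has covered 31% of the way to its product bond order. For the new carbon-oxygen bond, C3-O1 has covered 65% of the way to its product bond order, and for the breaking bond, C9-C3 has covered 62% of the way to its product bond order. Setting these side by side, at the transition state, C9-C7 is less advanced than C3-O1, and C3-O1 and C9-C3 are about equally far along at the transition state.

Now the whole event. In the calculation, the path runs in one stage, with a synchronicity of 0.80 at the transition state. For the step as a whole, on average the three forming and breaking bonds stand at 53% of their change in bond order at the transition state. The blind forecast that the transition state would be central holds: the saddle point is central.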